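How close did a forecast made from the bare structures come on this step, item by item?

Let us start with what the forecaster had in front of it. It could see the two drawn molecules, the bonds that change, the level, the medium and the question asked, and it could see no number from any calculation. Here is what was drawn: `C1CC1[N+:8](=[CH2:6])[O-:3].c1cc([C:1]#[CH:2])co1>>c1cc([C:1]2=[CH:2][CH2:6][N:8](C3CC3)[O:3]2)co1`.

As drawn, from left to right, this step is a 1,3-dipolar cycloaddition of a nitrone to an alkyne.

Partner A is `[CH2:6]=[N+:8]([O-:3])C1CC1`, which bears O3, C6 and N8, and partner B is `[CH:2]#[C:1]c1ccoc1`, which bears C1 and C2.

Read the drawing atom by atom. In partner A, N8 carries a formal positive charge and a cyclopropyl group. It is double-bonded to C6, a methylene end, and single-bonded to O3, which carries a formal negative charge. In partner B, C1 and C2 are joined by a triple bond. C2 is the terminal carbon with its hydrogen, and C1 bears a five-membered ring containing oxygen. Two bonds form, C6-C2 and O3-C1. C6-N8 drops to a single bond, and the product is drawn with a double bond between C1 and C2. The five atoms C1, C2, C6, N8 and O3 make up the new ring of the product, with the cyclopropyl group on N8 and the oxygen-containing ring on C1.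

Now follow the reasoning from those structures. It reasoned that the ring on C1 would activate the alkyne only weakly. The forecaster thought that the cyclopropyl group on N8 would do little electronically. It expected a barrier above that of an electron-poor alkyne. The forecaster argued that the stabilisation of the complex of the two partners would have to be paid back, and it guessed one figure for the barrier above that complex. The forecaster reasoned that the carbon-carbon bond should form ahead of the carbon-oxygen bond, because the orbitals would be better matched at the terminal carbon. It guessed a length for each, with the carbon-oxygen bond the longer of the two. The forecaster concluded that both new bonds would still be long beside their final values, and that the transition state would be early.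

Now to what the calculation gives, geometry before energy. The path has a single stage, and its saddle point has a single imaginary frequency of 411i cm-1. C6-C2 makes up 73% of the stretching of the two forming bonds in the imaginary mode, and O3-C1 makes up 27% of the stretching of the two forming bonds in the imaginary mode.

Take the carbon-carbon bond next. The optimised structure has C6-C2 measuring 2.11 Å at the transition state. The forecast of 2.15 Å for C6-C2 turned out 0.04 Å too long, which counts as a hit. Turning to the bond at oxygen, the same structure has O3-C1 measuring 2.25 Å. The forecast of 2.40 Å for O3-C1 turned out 0.15 Å too long, which counts as a hit. For scale, the closed ring has C6-C2 measuring 1.51 Å at the product end of the path and O3-C1 measuring 1.37 Å.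

A second way of looking at the same bonds comes next. The charges are IAO charges and the bond orders are of Wiberg's kind, in the IAO basis, at B3LYP-D3(BJ)/def2-SVP. At the saddle point the new bonds carry a bond order of 0.39 for C6-C2 at the transition state and a bond order of 0.26 for O3-C1. Inside the two partners, the same structure shows a bond order of 1.37 for C6-N8, a bond order of 2.42 for C2-C1 and a bond order of 1.24 for N8-O3. Across the gap between the partners, partner A has given up 0.03 e of charge at the transition state, and partner B has taken up 0.03 e of charge at the transition state. Scaled against the whole change, C6-C2 has made 38% of its change in bond order at the transition state, and O3-C1 has made 26% of its change in bond order. On average the two forming bonds stand at 32% of their change in bond order. The blind forecast that the transition state would be early holds: this is an early transition state.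

That leaves the energy, and here a convention is needed. Unless something else is named, an energy here is an electronic energy at ωB97M-V/def2-TZVP on geometries from B3LYP-D3(BJ)/def2-SVP in the gas phase and a barrier is counted from the complex of the two partners. Start with what it takes to bring the two partners into shape. The first cost is 12.0 kcal/mol of electronic energy to distort partner A into its transition-state shape at B3LYP-D3(BJ)/def2-SVP in the gas phase. The second cost is 10.5 kcal/mol of electronic energy to distort partner B into its transition-state shape at B3LYP-D3(BJ)/def2-SVP in the gas phase. Against these costs stands an electronic interaction energy of -15.8 kcal/mol between the two distorted partners at the transition state at B3LYP-D3(BJ)/def2-SVP in the gas phase. The 12.0 kcal/mol of electronic energy to distort partner A, the 10.5 kcal/mol of electronic energy to distort partner B and the electronic interaction energy of -15.8 kcal/mol between them add up to the barrier of 6.7 kcal/mol in electronic energy above the separated molecules at B3LYP-D3(BJ)/def2-SVP in the gas phase.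

The whole step has a reaction energy that comes to -43.1 kcal/mol in electronic energy between the minima at the two ends of the path at ωB97M-V/def2-TZVP//B3LYP-D3(BJ)/def2-SVP in the gas phase. Last comes the climb itself, a barrier of 18.2 kcal/mol in electronic energy above the complex of the two partners at ωB97M-V/def2-TZVP//B3LYP-D3(BJ)/def2-SVP in the gas phase. The blind forecast of 16.0 kcal/mol for the barrier in electronic energy above the complex of the two partners at ωB97M-V/def2-TZVP//B3LYP-D3(BJ)/def2-SVP in the gas phase turned out 2.2 kcal/mol too low.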